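How do I follow this step from its two starting molecules to the ring at its far end?

Start at the reactant end, with `CC(=O)/[CH:6]=[N+:2](/C)[O-:4]` and `C/[N:5]=[CH:8]/CC(F)(F)F`; the step as drawn gives `CC(=O)[C@H:6]1[N:2](C)[O:4][N:5](C)[C@H:8]1CC(F)(F)F`. The step drawn here, read from left to right, is a 1,3-dipolar cycloaddition of a nitrone to an imine. This way round is one of two ways in which these two partners could add; calculation alone does not settle which way such partners take in an experiment.

Read the partners atom by atom. In the nitrone, C6 is doubly bonded to N2, and N2 carries the formal positive charge, a methyl group and O4, which carries the formal negative charge. C6 also bears a carbonyl group with a methyl group on its carbon. In the imine, N5 is doubly bonded to C8; N5 bears a methyl group, and C8 bears a methylene group joined to a trifluoromethyl group.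

Now read the product. C6 is bonded to C8, and O4 is bonded to N5. So two bonds form, C6-C8 and O4-N5. C6-N2 drops to a single bond, and C8-N5 drops to a single bond. The product ring has five atoms, C6, N2, O4, N5 and C8 in that order, and the formal charges on N2 and O4 are gone.

This path belongs to one arrangement of the partners. It is endo: the methyl group on N5 points to the side of N2. It is also s-trans: the carbonyl group on C6 has its oxygen on the side of its bond to C6 away from the double bond C6-N2.

Two conventions come in now. The level is B3LYP-D3(BJ)/def2-SVP in the gas phase, the energies are given in electronic energy and a barrier is counted from the complex of the two partners, unless something else is named. The bond orders are of Wiberg's kind, in the IAO basis.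

On the climb, look at the pairs C6 with C8 and O4 with N5: at 26% of the stretch of the path in which the bonds change, the electronic energy at B3LYP-D3(BJ)/def2-SVP in the gas phase is 22.0 kcal/mol above the complex of the two partners, with C6-C8 at 2.33 Å (bond order 0.15), O4-N5 at 2.37 Å (0.10).

Where on this stretch does the transition state lie? 56% of the stretch of the path in which the bonds change lies before the transition state.

How high is it? The calculation gives a barrier of 31.7 kcal/mol at B3LYP-D3(BJ)/def2-SVP in the gas phase, in electronic energy, above the complex of the two partners. Beside it stands a barrier of 34.3 kcal/mol at ωB97M-V/def2-TZVP//B3LYP-D3(BJ)/def2-SVP in the gas phase, in electronic energy, above the complex of the two partners.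

And how far have the forming bonds come there, counted over both? At the transition state the two forming bonds stand, on average, at 49% of their change in bond order; under 40% counts as early and over 60% as late, so it is central; the per cent of the stretch measures something else, the place on the way. Along the path the bonds change in one stage.

Past the transition state, return to the same pairs, C6 with C8 and O4 with N5: at 73% of the stretch of the path in which the bonds change, the electronic energy at B3LYP-D3(BJ)/def2-SVP in the gas phase is 28.6 kcal/mol above the complex of the two partners, with C6-C8 at 1.69 Å (bond order 0.80), O4-N5 at 1.95 Å (0.55).

From the point at 73% of that stretch the energy has 12.3 kcal/mol yet to fall to the minimum at the product end of the path. The step as drawn carries a 16.3 kcal/mol reaction energy at B3LYP-D3(BJ)/def2-SVP in the gas phase, in electronic energy, between the minima at the two ends of the path.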